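`C1CC(C[S@H+:7][SiH2-:6])C1>>C1CC(C[S:7][SiH3:6])C1`

`Fc1ccc(C[S@H+:7][SiH2-:6])cc1>>Fc1ccc(C[S:7][SiH3:6])cc1`

The two reactions shown share their class: either one, taken from left to right as drawn, is a shift of a hydrogen from sulfur to silicon in the Lewis adduct of a silylene with a single thiol molecule, the second half of the insertion into the S-H bond, computed in the gas phase.

One group separates the two reactions: a cyclobutyl ring in the cyclobutyl member, a 4-fluorophenyl ring in the 4-fluorophenyl member. On the left-hand side of each stands a molecule in which sulfur S7 carries three bonds, to a methylene carbon, to silicon Si6 and to hydrogen H7; S7 bears a formal positive charge, and Si6, with two further hydrogens, a formal negative charge. On the right-hand side stands a neutral molecule: S7 carries two bonds, to the methylene carbon and to Si6, and Si6 carries three hydrogens, the former H7 among them. For both members the right-hand side has the new Si6-H7 bond, and the S7-H7 bond is lost. The changed group stands further off from the atoms whose bonds change: the methylene carbon lies between it and S7, on both sides of each reaction. In the cyclobutyl member the group is a four-membered carbon ring, joined to the methylene carbon through one ring atom; in the 4-fluorophenyl member it is a phenyl ring, joined through one ring carbon, with fluorine on the ring carbon opposite.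

Neither the kind of energy nor the medium changes: each number is an electronic reaction energy in the gas phase; for both members the reaction energy is taken between the reactant and the product, each at its lowest located minimum, right-hand side less left-hand side; reactants and products keep the structures optimised at B3LYP-D3(BJ)/def2-SVP, at whichever level their energy is computed; a difference of 1.0 kcal/mol or less is too close to call; above that, the lower reaction energy is the more negative or less positive one.

At B3LYP-D3(BJ)/def2-SVP, -42.4 kcal/mol is computed as the reaction energy of the cyclobutyl member, -43.7 kcal/mol as that of the 4-fluorophenyl member: the 4-fluorophenyl member is lower in reaction energy by 1.3 kcal/mol.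

At B3LYP-D3(BJ)/def2-TZVP the reaction energy of the cyclobutyl member is -42.8 kcal/mol and that of the 4-fluorophenyl member -43.9 kcal/mol: the 4-fluorophenyl member is lower in reaction energy by 1.1 kcal/mol.

The difference, the 4-fluorophenyl member's reaction energy less the cyclobutyl member's, is itself a reaction energy: that of a formal exchange, the 4-fluorophenyl member's reaction run forwards and the cyclobutyl member's run backwards.

As the level changes, the cyclobutyl member's reaction energy shifts by -0.4 kcal/mol, the 4-fluorophenyl member's by -0.2 kcal/mol; the difference reads -1.3 kcal/mol at B3LYP-D3(BJ)/def2-SVP and -1.1 kcal/mol at B3LYP-D3(BJ)/def2-TZVP and so changes by 0.2 kcal/mol.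

From 117 reactions of this class 123 pairs were formed and counted: signs aside, the median is 0.2 kcal/mol for a reaction energy's shift and 0.2 kcal/mol for a difference's change, and 0.5 kcal/mol bounds the change in eight pairs out of ten; ranking is possible at B3LYP-D3(BJ)/def2-SVP for 60 pairs: at B3LYP-D3(BJ)/def2-TZVP the ranking comes out the same in 50, opposite in none, too close to call in 10; this pair was itself counted for the class.

For a pair of the class that was not counted, the difference at B3LYP-D3(BJ)/def2-TZVP can be put equal to the one at B3LYP-D3(BJ)/def2-SVP, a rule that is off by 0.5 kcal/mol or less eight times out of ten; the ranking is kept in 50 of 60 ranked pairs; single reaction energies are shifted no more than differences in this class: 0.2 kcal/mol against 0.2 kcal/mol in the median; the 0.5 kcal/mol reflects how the differences scatter, not how accurate either level is.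

This pair's own difference changes by 0.2 kcal/mol between the two settings, within the rule's 0.5 kcal/mol; and the 4-fluorophenyl member keeps the lower reaction energy from B3LYP-D3(BJ)/def2-SVP to B3LYP-D3(BJ)/def2-TZVP.

How often such an estimate holds was counted on some computed cases of the class; for further cases it may hold less often.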